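`COC(OC)/[CH:6]=[S+:8]/[O-:5].C[C:3]#[C:4]Br`

I have to make two new bonds here, C6-C3 and O5-C4, and the whole change is drawn in `COC(OC)/[CH:6]=[S+:8]/[O-:5].C[C:3]#[C:4]Br>>COC(OC)[C@H:6]1[S:8][O:5][C:4](Br)=[C:3]1C`. Nothing breaks outright as drawn. C6-S8 drops to a single bond. C3-C4 drops to a double bond. S8-O5 is drawn as a single bond on both sides.

I read the two reactants atom by atom. C6 carries one hydrogen and the carbon with the two methoxy groups. S8 carries the formal positive charge and O5 the formal negative charge. So C6, S8 and O5 make one chain, with S8 in the middle. In the alkyne, C3 carries a methyl group and C4 carries the bromine. I pair the ends. C6 goes to C3, and O5 goes to C4. That pairing places the bromine on the carbon next to O5 and the methyl group on the carbon next to C6.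

The drawn product holds a ring of five atoms. I walk round it: C6, S8, O5, C4, C3, and back to C6. The double bond of that ring lies between C3 and C4, with the methyl group and the bromine on its two carbons. C6 is a stereocentre in the product as drawn.

As drawn, from left to right, this step is a 1,3-dipolar cycloaddition of a sulfine (a thiocarbonyl oxide) to an alkyne.

Now I follow the path from the reactant end. Every number from here on needs its terms. The level is B3LYP-D3(BJ)/def2-SVP in the gas phase and the energies are given in electronic energy, unless something else is named; a barrier is counted from the complex of the two partners. Bond orders are Wiberg bond orders in the IAO basis and charges are IAO charges.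

I start with the distances C6-C3 and O5-C4. 24% into the stretch of the path in which the bonds change, the electronic energy at B3LYP-D3(BJ)/def2-SVP in the gas phase stands at 18.0 kcal/mol above the complex of the two partners; C6-C3 is 2.42 Å long (bond order 0.17), O5-C4 is 2.35 Å long (0.15).

Where does the transition state lie? The transition state lies at 37% of the stretch of the path in which the bonds change. Judged by how far the bond changes have come, the transition state is early.

How high does the path stand there? The calculation gives a barrier in electronic energy above the complex of the two partners at B3LYP-D3(BJ)/def2-SVP in the gas phase that comes to 20.0 kcal/mol. Computed beside it is a barrier in electronic energy above the complex of the two partners at ωB97M-V/def2-TZVP//B3LYP-D3(BJ)/def2-SVP in the gas phase that comes to 27.7 kcal/mol.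

Do the two new bonds change together or one after the other? C6-C3 is half changed at 49% of the stretch of the path in which the bonds change, and O5-C4 is half changed at 57% of that stretch. Along the path the bonds change in one stage.

I read C6-C3 and O5-C4 once more. 99% into the stretch of the path in which the bonds change, the electronic energy at B3LYP-D3(BJ)/def2-SVP in the gas phase stands at 38.1 kcal/mol below the complex of the two partners; C6-C3 is 1.63 Å long (bond order 0.94), O5-C4 is 1.41 Å long (1.02). The point at 99% of that stretch is not the path's end: its energy stands 22.6 kcal/mol above the minimum at the product end of the path. The step comes out with a -60.7 kcal/mol reaction energy in electronic energy between the minima at the two ends of the path at B3LYP-D3(BJ)/def2-SVP in the gas phase. Oxidised sulfur needs a larger basis than def2-SVP. With the geometries unchanged, a better level, ωB97M-V/def2-TZVP, gives this step a reaction energy of -52.0 kcal/mol.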